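Notes to self on the four-centre addition `C=[NH:4].[H]/[N:9]=[N:5]\O>>C=[N:4][NH:9][NH:5]O`.

Start with what sits where. In `C=[NH:4]` the nitrogen N4 is double-bonded to a methylene carbon and carries the hydrogen H4. In `[H]/[N:9]=[N:5]\O` the two nitrogens N9 and N5 are joined by a double bond as drawn; N9 carries only a hydrogen, N5 carries the hydroxyl group. In the product `C=[N:4][NH:9][NH:5]O` the chain runs from the methylene carbon through N4, N9 and N5 to the oxygen. Reading off the changes: N4-N9 forms, H4-N5 forms, N4-H4 breaks, and N5-N9 drops to a single bond. The reacting atoms N4, N9, N5 and H4 form a ring of four atoms at the transition state.

What would one expect from the drawings alone? The forecaster reasoned that the lone pair on N4 would attack N9 as the more accessible end of the double bond. It reasoned that this attack would push electron density onto N5, and that only then would N5 be basic enough to take H4. The heavy-atom bond was therefore expected to run ahead of the hydrogen transfer. The forecaster pictured a saddle point about midway in the heavy-atom bond making with the hydrogen transfer still to come, and it judged that to be central overall. The forecaster thought the small ring would force the hydrogen onto a bent trajectory with poor overlap, so it expected a barrier that is not low. It expected no hidden intermediate and a continuous descent to the product.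

Now the path itself. Two conventions before any number: bond orders are Wiberg bond orders in the IAO basis, and unless something else is named, an energy here is an electronic energy at B3LYP-D3(BJ)/def2-SVP in the gas phase, and a barrier is counted from the complex of the two partners.

The thing to check at the reactant end of the stretch is where the two nitrogens N4 and N9 stand and whether H4 still belongs to N4: at 1% of the stretch of the path in which the bonds change the electronic energy at B3LYP-D3(BJ)/def2-SVP in the gas phase is 27.7 kcal/mol above the complex of the two partners, with H4-N5 at 2.48 Å (bond order 0.01), N4-N9 at 2.00 Å (0.19), N4-H4 at 1.03 Å (0.90).

Where is the top? According to the calculation, the transition state comes at 67% of the stretch of the path in which the bonds change. The height of that point comes out as a barrier of 72.5 kcal/mol in electronic energy above the complex of the two partners at B3LYP-D3(BJ)/def2-SVP in the gas phase. A single point on the same geometry yields a barrier of 76.0 kcal/mol in electronic energy above the complex of the two partners at ωB97M-V/def2-TZVP//B3LYP-D3(BJ)/def2-SVP in the gas phase. On the height: the blind forecast of 33.0 kcal/mol for the barrier in electronic energy above the complex of the two partners at B3LYP-D3(BJ)/def2-SVP in the gas phase lies 39.5 kcal/mol under the calculated value.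

Beyond the top the atom to watch is H4, sitting between N4 and N5: at 76% of the stretch of the path in which the bonds change the electronic energy at B3LYP-D3(BJ)/def2-SVP in the gas phase is 63.5 kcal/mol above the complex of the two partners, with H4-N5 at 1.26 Å (bond order 0.62), N4-N9 at 1.48 Å (0.97), N4-H4 at 1.41 Å (0.28).

Do the bonds change one by one? For the heavy-atom bond, N4-N9 is half changed at 32% of the stretch of the path in which the bonds change. The saddle point comes later in that stretch, so the making of this bond is further along there than the forecaster pictured. For the new bond to hydrogen, H4-N5 is half changed at 71% of that stretch. As for the sequence, the blind forecast that N4-N9 would change before H4-N5 along the path holds: along the path N4-N9 changes before H4-N5. The bond that gives up H4 gets its own statement: along the path N4-N9 changes before N4-H4.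

Regarding the place of the saddle point, the blind forecast that the transition state would be central holds: judged by how far the bond changes have come, the transition state is central. The forecast that the path would run in one stage holds: the path runs in one stage.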